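The forecaster thought of a poor diene on seeing the furan in this reaction: `[CH:6](=[CH:8]\S(=O)(NC(=O)c1ccc(s1)Cl)=O)/c1ccccc1.o1[cH:9][cH:2][cH:7][cH:5]1>>c1c(Cl)sc(c1)C(=O)NS(=O)(=O)[C@@H:8]1[C@@H:5]2O[C@@H:9]([CH:2]=[CH:7]2)[C@H:6]1c1ccccc1`. The forecaster saw the structures, the changing bonds, the method and what was asked, but no number.

This is a Diels-Alder reaction.

Which atoms meet? C9 and C5 are the two furan carbons bonded to the ring oxygen. C8 bears the sulfonyl group and C6 bears the phenyl group. Two bonds form, C6-C9 and C8-C5, and the product carries an oxygen bridge.

How high should the barrier be? The forecaster reasoned that the reaction would sacrifice the stabilisation of the furan ring. It thought the ring oxygen would make the furan fairly electron-rich. It argued that the sulfonyl group and its acylated nitrogen would lower the acceptor orbital of the alkene, but that this group would activate less strongly than a carbonyl or nitro group. The forecaster expected the phenyl group to lose its conjugation with the alkene. The forecaster concluded that attraction between the rings and a polar interaction in the gas phase would partly offset these penalties.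

Which forming bond should be the shorter one at the saddle point? The forecaster reasoned that the sulfonyl group would polarise the alkene and make C6 the electrophilic site. It expected the furan to attack C6 first, with developing negative charge on C8 that the sulfonyl group should stabilise. The forecaster judged that the phenyl group on C6 would oppose this somewhat, and that the difference between the two bonds should be moderate. It expected C6-C9 to be the shorter forming bond and C8-C5 the longer one.

How high is the barrier in the calculation? Numbers mean gas-phase electronic energy, measured from the isolated molecules. OrbMol v2 (a neural network potential) produced both geometries and energies. The potential approximates ωB97M-V/def2-TZVPD. A small network trained on related steps at the potential's target DFT level corrected geometries and energies alike. The step carries a 20.7 kcal/mol barrier. The blind forecast of 19.0 kcal/mol for the barrier came out 1.7 kcal/mol too low. For the whole step there is a reaction energy of -13.2 kcal/mol between the separated, relaxed molecules of both sides. One initial conformer lies behind the barrier.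

What do the bonds look like at the transition state? GFN2-xTB yielded charges and Wiberg bond orders. The two forming bonds appear as C6-C9 with a bond order of 0.32 in the transition structure and C8-C5 with a bond order of 0.36. The former alkene bond has C8-C6 with a bond order of 1.46. Inside the furan ring stand C9-C2 with a bond order of 1.33, C2-C7 with a bond order of 1.54 and C7-C5 with a bond order of 1.32.

And the lengths of the two new bonds? The finished bonds come to C6-C9 at 1.57 Å at the product end of the path and C8-C5 at 1.56 Å at the end of the path. For the saddle point, the computation gives a C6-C9 separation of 2.17 Å at the saddle. The forecast of 2.09 Å for C6-C9 was 0.08 Å too short. Beside it stands C8-C5 at 2.11 Å in the transition state. The forecast of 2.36 Å for C8-C5 lay 0.25 Å too long. The guess that C6-C9 would be the shorter forming bond did not hold. The sulfonyl group on the alkene lies away from the diene (exo), and the other approach is not told here.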